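The groups on the reacting atoms come first, and the step is drawn as `CN(C)/[C:10]([CH:6]=[CH2:11])=[CH:4]/[CH:9]=[CH:7]\[CH3:3]>>CN(C)[C:10](=[CH:6]/[CH3:11])/[CH:4]=[CH:9]\[CH:7]=[CH2:3]`. H3 sits on C3, a methyl carbon joined to C7. C11 is a methylene end joined to C6, and C6 is joined to C10, which carries the dimethylamino group.

As drawn, from left to right, this step is a [1,7]-sigmatropic hydrogen shift.

In the drawing, H3-C11 forms and H3-C3 breaks. Along the chain, C3-C7 rises to a double bond, C7-C9 drops to a single bond, C9-C4 rises to a double bond, C4-C10 drops to a single bond, C10-C6 rises to a double bond and C6-C11 drops to a single bond.

What would one expect of the climb? The forecaster reasoned that the nitrogen donor on C10 should ease delivery of the migrating hydrogen. It thought that lost entropy and a helical chain would keep the barrier from falling very far. And the balance between the two sides? The forecaster reasoned that both sides were conjugated trienes with the same amino group and the same kinds of double bond. It expected nearly equal energies, with a slight preference for the product from what it mistook for better alkyl substitution at the amino-bearing carbon, which in fact carries no alkyl group in either reactant or product.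

Before any height can be trusted, its terms have to be fixed: energies are given in electronic energy at ωB97M-V/def2-TZVP//B3LYP-D3(BJ)/def2-SVP in the gas phase, unless something else is named, and a barrier is counted from the reactant at its lowest located minimum. The calculation puts the saddle point at a 29.9 kcal/mol barrier in electronic energy above the reactant at its lowest located minimum at ωB97M-V/def2-TZVP//B3LYP-D3(BJ)/def2-SVP in the gas phase. For the height of the saddle point, the blind forecast of 23.0 kcal/mol for the barrier in electronic energy above the reactant at its lowest located minimum at ωB97M-V/def2-TZVP//B3LYP-D3(BJ)/def2-SVP in the gas phase was 6.9 kcal/mol too low.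

Is that bare number the one to quote? Zero-point energy is the vibrational energy that a structure retains in its lowest vibrational state. With that term included, the step shows a 27.4 kcal/mol barrier in electronic energy with zero-point energy above the reactant at its lowest located minimum at ωB97M-V/def2-TZVP//B3LYP-D3(BJ)/def2-SVP in the gas phase. Enthalpy is the next question, and there the calculation has a 26.4 kcal/mol barrier in enthalpy above the reactant at its lowest located minimum at ωB97M-V/def2-TZVP//B3LYP-D3(BJ)/def2-SVP in the gas phase. Free energy comes after it, with a 29.0 kcal/mol barrier in free energy (harmonic, 1 atm) above the reactant at its lowest located minimum at ωB97M-V/def2-TZVP//B3LYP-D3(BJ)/def2-SVP in the gas phase. Taken as a shift, going from electronic energy to free energy (harmonic, 1 atm) at B3LYP-D3(BJ)/def2-SVP in the gas phase moves the barrier, counted from the reactant at its lowest located minimum, by 0.9 kcal/mol, which counts as about the same.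

Does the treatment of the low modes matter? Treated that way, the step has a 28.6 kcal/mol barrier in free energy (low modes after Grimme, 1 atm) above the reactant at its lowest located minimum at ωB97M-V/def2-TZVP//B3LYP-D3(BJ)/def2-SVP in the gas phase. What of the standard state? The harmonic treatment then yields a 29.0 kcal/mol barrier in free energy (harmonic, 1 M) above the reactant at its lowest located minimum at ωB97M-V/def2-TZVP//B3LYP-D3(BJ)/def2-SVP in the gas phase. The treatment of the low modes then yields a 28.6 kcal/mol barrier in free energy (low modes after Grimme, 1 M) above the reactant at its lowest located minimum at ωB97M-V/def2-TZVP//B3LYP-D3(BJ)/def2-SVP in the gas phase.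

From where is all this counted? A second starting point exists. With that zero, the step shows a 27.1 kcal/mol barrier in electronic energy above the minimum at the reactant end of the path at ωB97M-V/def2-TZVP//B3LYP-D3(BJ)/def2-SVP in the gas phase.

Where does the step lead? The path has a reaction energy in electronic energy between the minima at the two ends of the path at ωB97M-V/def2-TZVP//B3LYP-D3(BJ)/def2-SVP in the gas phase that comes to 1.3 kcal/mol. The calculation also records a reaction energy in electronic energy between the minima at the two ends of the path at B3LYP-D3(BJ)/def2-SVP in the gas phase that comes to 0.9 kcal/mol. The two sides show a reaction energy in electronic energy between the separate, relaxed molecules of the two sides at ωB97M-V/def2-TZVP//B3LYP-D3(BJ)/def2-SVP in the gas phase that comes to -0.2 kcal/mol. The blind forecast of -2.0 kcal/mol for the reaction energy in electronic energy between the separate, relaxed molecules of the two sides at ωB97M-V/def2-TZVP//B3LYP-D3(BJ)/def2-SVP in the gas phase was 1.8 kcal/mol too low, which counts as a hit.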